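I begin with what the forecaster had in front of it. It could see the structures, the bonds that change, the level and the medium. It could see no number of the calculation.

The reaction as drawn is `CO[c:1]1o[cH:5][cH:8][cH:4]1.c1coc(C[CH:7]=[O:2])n1>>CO[C@:1]12O[C@H:5]([CH:8]=[CH:4]1)[C@H:7](Cc1ncco1)[O:2]2`. The step drawn here, read from left to right, is a hetero-Diels-Alder reaction of a diene with a heterodienophile. Partner A is `CO[c:1]1[cH:4][cH:8][cH:5]o1`, which bears C1, C4, C5 and C8, and partner B is `[O:2]=[CH:7]Cc1ncco1`, which bears O2 and C7.

I read the drawing first. Partner A is a five-membered ring with one oxygen in it. C1 and C5 are the two carbons joined to that ring oxygen, and a methoxy group stands on C1. Partner B is an aldehyde. C7 carries O2 by a double bond, and a methylene links C7 to a second five-membered ring that holds a nitrogen and an oxygen. Two bonds form, C5-C7 and C1-O2. C7-O2 drops to a single bond. C5-C8 and C4-C1 drop to single bonds. C8-C4 rises to a double bond.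

Now the forecaster's line of thought. The forecaster reasoned that the methoxy group and the ring oxygen would make the diene strongly electron-rich and polarized. It reasoned that C5 would be the nucleophilic end and that C1 could carry positive charge. The forecaster expected C7 to be the electrophilic end of the carbonyl group. The forecaster pictured C5-C7 as well formed and C1-O2 as still long at the transition state. It argued that O2 need not come close, since the charge on C1 would be so well stabilized. The forecaster judged that such a transition state would be central overall. The forecaster judged the ring of partner A a reluctant diene. It also judged a carbonyl group a poor partner for an electron-rich diene. The forecaster concluded that the barrier would stay considerable for a cycloaddition, even with help from the methoxy group.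

I turn to the calculation. The path runs in one stage. The reacting atoms form a ring of six atoms at the transition state, in the endo arrangement.

I take C5-C7 now. The optimised structure has a C5-C7 distance of 1.80 Å at the transition state. The forecast of 2.05 Å for C5-C7 proved 0.25 Å too long. For the other new bond, I find a C1-O2 distance of 2.16 Å. The forecast of 2.45 Å for C1-O2 proved 0.29 Å too long. For scale, the path closes with a C5-C7 distance of 1.57 Å at the product end of the path and a C1-O2 distance of 1.47 Å.

Next I want bond orders. The charges are IAO charges and the bond orders are of Wiberg's kind, in the IAO basis. Inside partner A, I read a C8-C4 bond order of 1.63 at the transition state, a C5-C8 bond order of 1.17 and a C4-C1 bond order of 1.19. The carbonyl bond of partner B stands at a C7-O2 bond order of 1.34. The new bonds come next, with a C5-C7 bond order of 0.64 and a C1-O2 bond order of 0.24. C5-C7 has made 68% of its change in bond order, and C1-O2 has made 27% of its change in bond order. At the transition state, C5-C7 is further along than C1-O2. The two forming bonds have made 48% of their change in bond order on average at the transition state. The blind forecast that the transition state would be central holds: the transition state is central.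

That leaves the energy. Unless something else is named, barriers are counted from the separated molecules and given in electronic energy, in the gas phase, at B3LYP-D3(BJ)/def2-SVP. I start with the balance of the whole step, which is a reaction energy of -4.6 kcal/mol in electronic energy between the separate, relaxed molecules of the two sides at B3LYP-D3(BJ)/def2-SVP in the gas phase. Each partner has to leave its relaxed shape to reach the transition state. The electronic distortion energy of partner B at B3LYP-D3(BJ)/def2-SVP in the gas phase, 22.9 kcal/mol, is smaller than that of partner A, 27.2 kcal/mol. Then the partners pay back through their contact. The 27.2 kcal/mol of electronic energy to distort partner A, the 22.9 kcal/mol of electronic energy to distort partner B and the electronic interaction energy of -41.7 kcal/mol between them add up to the barrier of 8.4 kcal/mol in electronic energy above the separated molecules at B3LYP-D3(BJ)/def2-SVP in the gas phase. The blind forecast of 23.0 kcal/mol for the barrier in electronic energy above the separated molecules at B3LYP-D3(BJ)/def2-SVP in the gas phase proved 14.6 kcal/mol too high.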